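The step is drawn as `FC(F)(F)/[CH:6]=[CH:1]/[CH:3]=[CH2:2].COC(=O)C[CH:9]=[O:4]>>COC(=O)C[C@@H:9]1[C@H:6](C(F)(F)F)[CH:1]=[CH:3][CH2:2][O:4]1`. In the diene the trifluoromethyl group sits on C6, one end of the chain C6, C1, C3, C2, and C2 is a bare methylene end. In the aldehyde C9 bears a hydrogen and a methylene group that carries the ester group, and O4 is the carbonyl oxygen.

As drawn, from left to right, this step is a hetero-Diels-Alder reaction of a diene with a heterodienophile.

Two bonds form, C6-C9 and C2-O4. The product ring has six members: C9, C6, C1, C3, C2 and O4.

The forecaster reasoned that the trifluoromethyl group on C6 would draw density out of the diene, and that an unactivated aldehyde carbonyl would be only a modest electrophile. The forecaster judged the electronic match poor and expected a high barrier for this uncatalysed thermal step. The forecaster reasoned that trading two pi bonds for two sigma bonds and a ring should be favourable. The forecaster thought that the strength of the carbon-oxygen double bond would leave the reaction less downhill than an all-carbon counterpart.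

Here the level is ωB97M-V/def2-TZVP//B3LYP-D3(BJ)/def2-SVP in the gas phase, energies are told in electronic energy and a barrier is measured from the separated molecules, save where something else is named. For the endo saddle point, with its ring of six reacting atoms, the calculation finds a barrier of 23.6 kcal/mol in electronic energy above the separated molecules at ωB97M-V/def2-TZVP//B3LYP-D3(BJ)/def2-SVP in the gas phase. The blind forecast of 31.0 kcal/mol for the barrier in electronic energy above the separated molecules at ωB97M-V/def2-TZVP//B3LYP-D3(BJ)/def2-SVP in the gas phase was 7.4 kcal/mol too high.

This electronic figure is one of several that describe the same saddle point. Counting zero-point motion, the computed climb comes to a barrier of 26.1 kcal/mol in electronic energy with zero-point energy above the separated molecules at ωB97M-V/def2-TZVP//B3LYP-D3(BJ)/def2-SVP in the gas phase. Next stands a barrier of 24.8 kcal/mol in enthalpy above the separated molecules at ωB97M-V/def2-TZVP//B3LYP-D3(BJ)/def2-SVP in the gas phase. The free-energy treatment opens with a barrier of 41.2 kcal/mol in free energy (harmonic, 1 atm) above the separated molecules at ωB97M-V/def2-TZVP//B3LYP-D3(BJ)/def2-SVP in the gas phase.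

The standard state fixes the reference to which every species in a free energy is referred, and for dissolved molecules that reference is usually a concentration of unit molarity, in place of a gas at unit pressure. On the molar footing the calculation arrives at a barrier of 39.3 kcal/mol in free energy (harmonic, 1 M) above the separated molecules at ωB97M-V/def2-TZVP//B3LYP-D3(BJ)/def2-SVP in the gas phase. A different handling of the low modes brings a barrier of 39.5 kcal/mol in free energy (low modes after Grimme, 1 M) above the separated molecules at ωB97M-V/def2-TZVP//B3LYP-D3(BJ)/def2-SVP in the gas phase.

The comparison of levels keeps the structures fixed. With the saddle point and the minima on both sides kept as optimised at B3LYP-D3(BJ)/def2-SVP, the barrier in electronic energy above the separated molecules in the gas phase comes to 16.3 kcal/mol at B3LYP-D3(BJ)/def2-SVP, 26.7 kcal/mol at B3LYP/6-31G(d), 23.4 kcal/mol at B3LYP-D3(BJ)/def2-TZVP, 20.3 kcal/mol at PBE0-D3(BJ)/def2-TZVP and 23.6 kcal/mol at ωB97M-V/def2-TZVP.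

Continuum models of a solvent close the comparison. For the first solvent, at B3LYP-D3(BJ)/def2-SVP, in electronic energy, the SMD (solvation model based on density) continuum model of acetonitrile in place of the gas phase raises the barrier, counted from the separated molecules, by 1.7 kcal/mol. For the second, at B3LYP-D3(BJ)/def2-SVP, in electronic energy, the SMD (solvation model based on density) continuum model of toluene in place of the gas phase raises the barrier, counted from the separated molecules, by 1.2 kcal/mol.

The path closes with a -21.0 kcal/mol reaction energy in electronic energy between the minima at the two ends of the path at ωB97M-V/def2-TZVP//B3LYP-D3(BJ)/def2-SVP in the gas phase. The second figure is a -28.7 kcal/mol reaction energy in electronic energy between the separate, relaxed molecules of the two sides at ωB97M-V/def2-TZVP//B3LYP-D3(BJ)/def2-SVP in the gas phase. The blind forecast of -18.0 kcal/mol for the reaction energy in electronic energy between the separate, relaxed molecules of the two sides at ωB97M-V/def2-TZVP//B3LYP-D3(BJ)/def2-SVP in the gas phase was 10.7 kcal/mol too high.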